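What do the two molecules of this step look like, and which of their bonds differ? Start with what sits on the reacting atoms, and read it off the step as drawn: `CN(C)[C:1]([O:6][CH2:5][CH:9]=[CH2:2])=[S:3]>>CN(C)[C:1](=[O:6])[S:3][CH2:2][CH:9]=[CH2:5]`. C1 bears a dimethylamino group, and C5 and C2 are methylene carbons joined through C9, which carries one hydrogen. As drawn, from left to right, this step is a [3,3] rearrangement of an O-allylic thiono compound to the S-allylic thiolo compound, drawn as one step. The reactant links C1 through O6 to a three-carbon chain, C5, C9 and C2, whose alkene ends in C2, and S3 stands on C1 as a thiocarbonyl sulfur. The product links C1 through S3 to that chain, attached at C2 with its alkene ending in C5, and O6 stands on C1 as a carbonyl oxygen. S3-C2 is the new bond, and O6-C5 is lost. C1-O6 rises to a double bond and S3-C1 drops to a single bond. C5-C9 rises to a double bond and C9-C2 drops to a single bond.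

Electronic energies in the gas phase are used throughout; by reaction energy is meant the difference between the reactant and the product, each at its lowest located minimum; both levels are run on one set of geometries, from B3LYP-D3(BJ)/def2-SVP. From B3LYP-D3(BJ)/def2-SVP to ωB97M-V/def2-TZVP this step's reaction energy goes from -11.5 kcal/mol to -12.5 kcal/mol: a shift of -1.0 kcal/mol. For this class (344 counted steps), the median shift is -1.3 kcal/mol and eight of ten fall between -1.9 kcal/mol and -0.8 kcal/mol; this step is among those counted and lies inside that span. On a further step of the class, the class's rule gives that step's reaction energy at ωB97M-V/def2-TZVP as the one at B3LYP-D3(BJ)/def2-SVP less 1.3 kcal/mol, allowing 0.6 kcal/mol, as far as that span reaches from the median; it is the shift's spread that the margin measures: how near either level comes to the true value is another matter. Applied to this step, the rule turns -11.5 kcal/mol into -12.8 kcal/mol (less 1.3 kcal/mol); the value computed at ωB97M-V/def2-TZVP is -12.5 kcal/mol, 0.3 kcal/mol away, inside the margin.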